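Which bonds must you make, and which must you break, to get across `C[CH:6]=[C:5]=O.C1CO[CH:2]=[CH:4]C1>>C[C@@H:6]1[C:5](=O)[C@H:4]2CCCO[C@@H:2]12`?

The step drawn here, read from left to right, is a [2+2] cycloaddition of a ketene with an alkene to a cyclobutanone.

You make two bonds: C6-C2 forms, and C5-C4 forms. And what do you break? No bond is lost outright: C6-C5 drops to a single bond, and C4-C2 drops to a single bond.

Who are the partners? On the left, `C[CH:6]=[C:5]=O` is the ketene, with C6 doubly bonded to C5 and C5 doubly bonded to oxygen. Its partner `C1CO[CH:2]=[CH:4]C1` is the alkene, a six-membered ring holding one oxygen atom, and the double bond C4-C2 lies inside that ring.

What sits at the reacting atoms? C6 carries a methyl group and one hydrogen. C2 is bonded directly to the ring oxygen and carries one hydrogen. C4 carries a ring methylene group and one hydrogen.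

What stands on the right? You find one molecule, `C[C@@H:6]1[C:5](=O)[C@H:4]2CCCO[C@@H:2]12`. Its four-membered ring is made of C6, C5, C4 and C2, with C5 as the ketone carbon, and the six-membered ring shares C4-C2 with it. Three stereocentres are drawn in this product, at C6, C4 and C2.

In this class two molecules become one; each reaction energy is the difference between the separate, relaxed molecules of the two sides: what the product side has, less what the reactant side has; everything here is at B3LYP-D3(BJ)/def2-SVP in the gas phase, the geometries and harmonic frequencies too. This step's reaction energy is -24.6 kcal/mol in electronic energy and -20.8 kcal/mol with zero-point energy: a correction of +3.8 kcal/mol. Zero-point energy is what vibrations hold even at absolute zero; two molecules end as one, so free motion has turned into further vibrations, and the product side holds more zero-point energy. Taking every class together, over 22,029 computed steps in which two molecules become one, none larger than 28 non-hydrogen atoms, the median of the corrections is +4.5 kcal/mol and four in five fall between +3.4 kcal/mol and +5.6 kcal/mol; where no class is known, add 4.5 kcal/mol to the electronic reaction energy and keep a margin of 1.1 kcal/mol. That count is mostly of cycloadditions, though, and a whole class of any kind can lie outside its margin. Set apart as this class, 85 counted steps show a median correction of +4.1 kcal/mol, with +3.5 kcal/mol to +5.0 kcal/mol for four in five; the step told here stands inside that range. To estimate the reaction energy with zero-point energy of a further step of this class, add 4.1 kcal/mol to its electronic reaction energy and allow 0.9 kcal/mol (how far that range reaches from its median); the two margins come from how far the corrections scatter; the error of the level itself is in neither. On this step, by the count of molecules alone, -24.6 kcal/mol plus 4.5 kcal/mol gives -20.1 kcal/mol, 0.7 kcal/mol from the computed -20.8 kcal/mol: inside the count's margin of 1.1 kcal/mol. The class's rule, worked likewise: -24.6 kcal/mol plus 4.1 kcal/mol gives -20.5 kcal/mol, 0.3 kcal/mol from the computed -20.8 kcal/mol, inside the class's margin of 0.9 kcal/mol; here the class's rule comes nearer.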